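`c1cc([C:6]([CH:7]=[C:8]=[O:10])=[O:1])ccn1.C[C:2]#[CH:5]>>C[c:2]1[c:8](=[O:10])[cH:7][c:6](-c2ccncc2)[o:1][cH:5]1`

`COC(OC)[C:6](=[O:1])[CH:7]=[C:8]=[O:10].C[C:2]#[CH:5]>>COC(OC)[c:6]1[o:1][cH:5][c:2](C)[c:8](=[O:10])[cH:7]1`

As drawn, from left to right, either reaction is a [4+2] cycloaddition of an alpha-oxoketene with an alkyne to a 4H-pyran-4-one.

The 4-pyridyl member and the dimethoxymethyl member start from the same alkyne, propyne, whose terminal carbon C5 carries hydrogen and whose internal carbon C2 carries the methyl group. They also share the chain of the alpha-oxoketene: the carbonyl oxygen O1 on C6, then C7 with its hydrogen, then the ketene carbon C8 with its oxygen O10. In each reaction two bonds form: O1-C5 and C8-C2. As drawn, no bond breaks. O1-C6 drops to a single bond, C6-C7 rises to a double bond, C7-C8 drops to a single bond, and C5-C2 drops to a double bond. The one group that is changed stands on C6: a pyridine ring joined through the carbon opposite its nitrogen in the 4-pyridyl member, and a carbon bearing two methoxy groups and one hydrogen in the dimethoxymethyl member. C6 is an atom of neither new bond; it is bonded directly to O1, one end of O1-C5. Each product is a six-membered ring with one ring oxygen and a carbonyl group. Around the ring of either product run O1, C5, C2, C8, C7 and C6, with O10 on C8, the methyl group on C2 and the changed group on C6.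

Which barrier is the lower is said only for gaps over 1.0 kcal/mol; all barriers here come from one level, B3LYP-D3(BJ)/def2-SVP, in the gas phase; both kinds of energy are computed on one set of geometries, optimised at B3LYP-D3(BJ)/def2-SVP, with the harmonic frequencies from there; either member's barrier starts from the separated molecules; for the free energies every molecule counts as an ideal gas at 1 atm and 298.15 K; at the saddle point the two molecules move as one: of two molecules' translation and rotation only one molecule's is left, and the free energy counts that loss where the electronic energy does not. In electronic energy one finds a barrier of 16.0 kcal/mol for the 4-pyridyl member and of 18.6 kcal/mol for the dimethoxymethyl member, a gap of 2.6 kcal/mol with the 4-pyridyl member as the lower. The 4-pyridyl member comes to a barrier of 28.8 kcal/mol in free energy, the dimethoxymethyl member to one of 30.9 kcal/mol; between the two lies a gap of 2.1 kcal/mol, the 4-pyridyl member being the lower. The 4-pyridyl member's barrier moves by +12.8 kcal/mol from electronic energy to free energy, the dimethoxymethyl member's by +12.3 kcal/mol; the dimethoxymethyl member's barrier less the 4-pyridyl member's makes a gap of +2.6 kcal/mol before the change and of +2.1 kcal/mol after, a move of 0.5 kcal/mol. For the 299 pairs counted in this class, which 216 reactions make up, the same change of the kind of energy moves a barrier by 12.7 kcal/mol in the median and a pair's gap by 0.5 kcal/mol, sizes without sign; eight of ten gaps move by 0.8 kcal/mol or less; 196 of the pairs have a gap that is called in electronic energy: in free energy the order is kept in 170 of these, turned round in none and too close to call in 26; this pair is one of those counted. Turning to a further pair of the class, what the gap is in electronic energy serves as the estimate in free energy, and eight of ten stay within 0.8 kcal/mol of that; a barrier by itself moves by 12.7 kcal/mol in the median, at least twice as far as a gap (0.5 kcal/mol); none of these numbers says how accurate the harmonic treatment is. With 0.5 kcal/mol, the move of this pair's gap lies within the allowance of 0.8 kcal/mol; the order of the two holds, with the 4-pyridyl member the lower in electronic energy as in free energy.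

How often such an estimate holds was counted on some computed cases of the class; for further cases it may hold less often.

Outside that comparison, on the same geometries, the more reliable ωB97M-V/def2-TZVP gives electronic barriers of 24.2 kcal/mol for the 4-pyridyl member and 25.5 kcal/mol for the dimethoxymethyl member. In free energy, by the same corrections as above, they become 37.0 kcal/mol for the 4-pyridyl member and 37.8 kcal/mol for the dimethoxymethyl member, so there the two barriers are too close to rank.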